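`C[N+:3](=[CH2:1])[N-:2]C(=O)C(F)(F)F.Clc1ccc([C:8]#[CH:7])cc1`

Two new bonds have to be made, C1-C8 and N2-C7, in this reaction: `C[N+:3](=[CH2:1])[N-:2]C(=O)C(F)(F)F.Clc1ccc([C:8]#[CH:7])cc1>>C[N:3]1[CH2:1][C:8](c2ccc(Cl)cc2)=[CH:7][N:2]1C(=O)C(F)(F)F`. The step drawn here, read from left to right, is a 1,3-dipolar cycloaddition of an azomethine imine to an alkyne.

The left side holds two molecules. The azomethine imine is an open chain of three reacting atoms: C1, N3 and N2. C1 is a methylene carbon, double-bonded to N3. N3 carries a methyl group and the formal positive charge. N2 carries the formal negative charge and a trifluoroacetyl group, attached through its carbonyl carbon. The other molecule is a terminal alkyne. Its end carbon, C7, bears a hydrogen, and C8 bears a phenyl ring with a chlorine para to the alkyne.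

The right side holds one neutral molecule, built around a five-membered ring. The ring atoms, in order, are N3, C1, C8, C7 and N2. The new bond C1-C8 joins the methylene carbon to the alkyne carbon that bears the chlorophenyl ring. The new bond N2-C7 joins the acylated nitrogen to the alkyne carbon that bears the hydrogen. C1-N3 drops to a single bond, and the formal charges on N3 and N2 are gone. C8-C7, a triple bond in the alkyne, is a double bond in the product.

The geometries come from B3LYP-D3(BJ)/def2-SVP and stay the same at both levels; a reaction energy is the difference between the separate, relaxed molecules of the two sides; the comparison is of electronic energies in the gas phase. At B3LYP-D3(BJ)/def2-SVP this step's reaction energy is -61.6 kcal/mol; at B3LYP-D3(BJ)/def2-TZVP it is -52.9 kcal/mol; the shift is +8.7 kcal/mol. For this class (448 counted steps), the median shift is +9.2 kcal/mol, with eight of ten between +8.2 kcal/mol and +10.2 kcal/mol; this step is among those counted and lies inside that span. For a further step in this class, the class's rule gives that step's reaction energy at B3LYP-D3(BJ)/def2-TZVP as the one at B3LYP-D3(BJ)/def2-SVP plus 9.2 kcal/mol; 1.0 kcal/mol is the margin, that span's farthest reach from its median; such a margin covers the move from one level to the other and says nothing of the error left at the second. Applied to this step, the rule turns -61.6 kcal/mol into -52.4 kcal/mol (plus 9.2 kcal/mol); at B3LYP-D3(BJ)/def2-TZVP the calculation gives -52.9 kcal/mol, a gap of 0.5 kcal/mol, inside the margin; without the median shift the two values lie 8.7 kcal/mol apart.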